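Look at what is drawn: `s1cccc1-c1[nH]c2c(c1/[CH:3]=[CH:2]\C(OC)=O)cccc2.[CH:1]1C[CH:5]=[CH:9][CH:8]=1>>c12[nH]c(c([C@@H:3]3[C@@H:2]([C@@H:1]4C[C@H:5]3[CH:9]=[CH:8]4)C(OC)=O)c2cccc1)-c1sccc1`. On the left you have two molecules. The substrate has a C2-C3 double bond, with the ester group on C2 and an indole ring on C3, and that indole carries a thienyl group. The cyclopentadiene is a ring with double bonds at C5-C9 and C8-C1. Which bonds must change? C3-C5 forms and C2-C1 forms. C2-C3, C5-C9 and C8-C1 each drop to a single bond, and C9-C8 becomes double.

The drawing shows a Diels-Alder reaction.

How high would you put the barrier, and how long would you make the new bonds at the transition state? The forecaster had the drawings, the changing bonds, the method and what was asked, but no number. The forecaster reasoned that the cyclopentadiene would pay no cost in changing its shape to react. It thought that one ester group should activate the alkene moderately. The forecaster argued that the indole would raise the barrier in two ways. It reasoned that the indole would act as a donor toward the ester, and that this stabilisation would be partly lost at the transition state. It also assumed that the acceptor orbital of the alkene would rise in energy. The forecaster judged that the large group on C3 would hinder the approach of the cyclopentadiene. It thought that contact between the two large surfaces would offset part of that penalty.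

For the geometry, the forecaster reasoned that the ester would make C3 the more electrophilic end of the alkene. It expected C3-C5 to be shorter than C2-C1 at the saddle point. It reasoned that the indole would reinforce this polarisation. The forecaster thought that the size of the group on C3 would pull the transition state back toward synchrony. It expected the two lengths to differ modestly.

Now to the calculation. OrbMol v2 (a neural network potential) gave both geometries and energies. The potential approximates ωB97M-V with def2-TZVPD. A small network trained on like steps at the potential's target DFT level corrected both geometries and energies. Gas-phase electronic energy is meant, counted from the isolated molecules.

How high is the climb? This step has a barrier that comes to 19.2 kcal/mol. The blind guess of 17.0 kcal/mol for the barrier was 2.2 kcal/mol too low. The path began from one initial conformer.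

And the overall change? The calculation arrives at an energy change of -26.8 kcal/mol between the isolated, relaxed molecules of both sides.

Now look inside the transition state. GFN2-xTB gave both the charges and the Wiberg bond orders. What has become of the drawn double bonds and their neighbour? In the substrate part you read a bond order of 1.40 for C2-C3 in the transition state. In the cyclopentadiene part you read a bond order of 1.43 for C5-C9, a bond order of 1.42 for C9-C8 and a bond order of 1.45 for C8-C1. The new bonds carry a bond order of 0.36 for C3-C5 and a bond order of 0.31 for C2-C1.

What about the two molecules as wholes? The substrate has taken up electron density at the saddle point, and the cyclopentadiene has given up electron density at the saddle point.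

What do the new bonds measure once formed? You find C3-C5 measuring 1.56 Å at the path's product end and a C2-C1 distance of 1.56 Å at the product end.

And at the transition state? The optimised structure shows C3-C5 of length 2.16 Å at the saddle point. The forecast of 2.15 Å for C3-C5 came out 0.01 Å too short. The other new bond comes out with C2-C1 measuring 2.23 Å at the transition state. The guess of 2.30 Å for C2-C1 lay 0.07 Å too long. The carbonyl group on the alkene lies away from the diene (exo), and the other approach is not told here.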